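`O=[S@:3](C1CCCC1)[O:6][CH2:1][CH:4]=[CH2:9]`

Sulfur S3 in `O=[S@:3](C1CCCC1)[O:6][CH2:1][CH:4]=[CH2:9]` bears a cyclopentyl group, an oxygen drawn with a double bond and a second oxygen, O6, drawn with a single bond. O6 carries the allyl chain through its methylene carbon C1; C1 is joined to the alkene carbon C4, which bears one hydrogen, and C4 is double-bonded to the terminal methylene carbon C9. The reaction as drawn leads to `O=[S@@:3](C1CCCC1)([CH2:9][CH:4]=[CH2:1])=[O:6]`. The step drawn here, read from left to right, is a [2,3] rearrangement of an allyl sulfinate to an allyl sulfone. C9-S3 forms, joining the terminal alkene carbon to sulfur, and C1-O6 breaks. C9-C4 drops to a single bond, C4-C1 rises to a double bond, and O6-S3 rises to a double bond. At the transition state, S3, O6, C1, C4 and C9 form a ring of five atoms. In the product, S3 bears two doubly bonded oxygens and the methylene carbon C9, and C1 is the terminal methylene of the alkene. Gas phase, electronic energies, barriers from the reactant at its lowest located minimum; the geometries come from B3LYP-D3(BJ)/def2-SVP. At M06-2X/def2-TZVP this step's barrier is 37.8 kcal/mol, at ωB97M-V/def2-TZVP 36.3 kcal/mol: a move by -1.5 kcal/mol. The 38 steps of its class computed alike show -1.4 kcal/mol in the median for that change, eight of ten between -1.8 kcal/mol and -1.1 kcal/mol: this step lies inside that span. The barrier at ωB97M-V/def2-TZVP of a next step computed alike is estimated by its barrier at M06-2X/def2-TZVP with the class's median added, give or take 0.4 kcal/mol: it held in eight of ten or more of these steps. Left as it stands, this step's 37.8 kcal/mol at M06-2X/def2-TZVP lies 1.5 kcal/mol from its barrier at ωB97M-V/def2-TZVP; with the median added the sum reads 36.4 kcal/mol and misses by 0.1 kcal/mol: within the allowance. This step is not among the 38 steps counted.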